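The question is what the step `C=[CH:9][N:4](N)N[CH:6]=[O:1]>>C=[CH:9][O:1][C@@H:6]1N[N:4]1N` does to its bonds, what its barrier comes to in two kinds of calculation on one set of geometries, and where that barrier stands among the steps of its class.

A vinyl group sits on N4 through C9, and the methylene end of that group stays outside the bond changes. N4 also bears a terminal amino group and a nitrogen with one hydrogen, and this nitrogen links N4 to the formyl group. C6 is the formyl carbon: it carries one hydrogen, the linking nitrogen and a double bond to O1. The reactant `C=CN(N)NC=O` is an open chain, and no formal charge is drawn on any of its atoms. What is called its class here: steps of two public data sets, computed anew, whose bonds form, break and change in order between the same elements and in the same pattern as this one's.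

Two bonds form, one breaks, and one changes its order. N4-C9 breaks, and the vinyl group is lost from N4. C9-O1 forms, and this bond places the vinyl group on oxygen. N4-C6 forms, and C6-O1 drops to a single bond. At the saddle point the reacting atoms N4, C6, O1 and C9 form a ring of four atoms.

New in the product `C=[CH:9][O:1][C@@H:6]1N[N:4]1N` is a three-membered ring made of C6, N4 and the linking nitrogen. C6 now bears O1, its hydrogen and the two ring nitrogens, and it is drawn as a stereocentre. O1 now bears C6 and the vinyl group, and N4 bears its two ring neighbours and the amino group.

Both barriers are electronic energies in the gas phase, counted from the minimum at the reactant end of the path, on geometries from B3LYP-D3(BJ)/def2-SVP. 96.8 kcal/mol at B3LYP/def2-SVP, 96.6 kcal/mol at B3LYP-D3(BJ)/def2-SVP: this step's barrier moves by -0.2 kcal/mol between the two. For that change the class's median is -0.3 kcal/mol over 96 steps computed alike; eight of ten lie between -1.0 kcal/mol and +0.2 kcal/mol; this step lies inside that span. The class's median move, -0.3 kcal/mol, is small: what counts on a next step of this class computed alike is the allowance: the barrier at B3LYP/def2-SVP with the median added came within 0.7 kcal/mol of the barrier at B3LYP-D3(BJ)/def2-SVP in eight of ten or more of these steps. On this step itself 96.8 kcal/mol with the median added gives 96.5 kcal/mol, 0.1 kcal/mol from the 96.6 kcal/mol at B3LYP-D3(BJ)/def2-SVP: within that allowance; with nothing added the two barriers lie 0.2 kcal/mol apart; this step is one of the 96 steps counted.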